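What barrier does the step `[O:1]=[CH2:7].NO[CH2:8][NH2:5]>>[OH:1][CH3:7].[H]/[N:5]=[CH:8]/ON` have in two kinds of calculation, and where does it stand among its like? C8 of `[NH2:5][CH2:8]ON` carries an amino group, with N5 as its nitrogen, and an aminooxy group bonded through its oxygen, while C7 of the formaldehyde `[CH2:7]=[O:1]` carries two hydrogens and is joined to O1. Sorted by what happens to the bonds, this step stands with steps that start from two molecules, from a public data set, recomputed alike, in which likewise a carbon-hydrogen bond forms, a hydrogen-oxygen bond forms, a carbon-hydrogen bond breaks, a hydrogen-nitrogen bond breaks, a carbon-nitrogen single bond becomes a double bond and a carbon-oxygen double bond becomes a single bond. Membership goes by the changing bonds and by which of them share an atom, not by what else the molecules bear; the largest member has 9 non-hydrogen atoms. C8 bears two hydrogens, H8 and an unlabelled one, and N5 likewise bears two, H5 and an unlabelled one. C7 and O1 are the carbon and oxygen of the carbonyl group of formaldehyde. In this step H8 passes from C8 to C7: C7-H8 forms and H8-C8 breaks. H5 passes from N5 to O1: O1-H5 forms and H5-N5 breaks. C8-N5 rises to a double bond, and C7-O1 drops to a single bond. At the saddle point the reacting atoms form a ring of six atoms, H8 and H5 among them. New in the products are methanol, whose C7 now bears three hydrogens and whose O1 bears the former H5, and an imine, whose N5 bears one hydrogen and whose C8 bears one hydrogen beside the aminooxy group. Both barriers are electronic energies in the gas phase, counted from the separated molecules, on geometries from B3LYP-D3(BJ)/def2-SVP. The barrier of this step: 23.7 kcal/mol at B3LYP-D3(BJ)/def2-SVP; 32.5 kcal/mol at ωB97M-V/def2-TZVP; the move, +8.8 kcal/mol. The class's own record, 47 steps computed alike: a median move of +9.7 kcal/mol, eight of ten from +8.6 kcal/mol to +10.5 kcal/mol: this step lies inside that span. With the median of the class added, the barrier at B3LYP-D3(BJ)/def2-SVP met the one at ωB97M-V/def2-TZVP within 1.1 kcal/mol in eight of ten or more of the counted steps; the same sum and allowance serve for a next step computed alike. If nothing is added, this step's barrier at B3LYP-D3(BJ)/def2-SVP is 8.8 kcal/mol off the one at ωB97M-V/def2-TZVP; the sum with the median, 33.4 kcal/mol, is 0.9 kcal/mol off, within the allowance. This step is one of the 47 steps counted.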